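The question: for the step drawn below, how high is the barrier, how long are the two breaking bonds at the transition state, and what does that transition state look like?

The forecaster could see the structures, the bonds that change, the level, the medium and what was asked, but it could see no number of the calculation. The step as drawn is `CCC[C:2]1=[C:5](OC)[CH2:7][O:9][C:8](=O)[CH2:6]1>>CCC[C:2]([C:5](OC)=[CH2:7])=[CH2:6].O=[C:8]=[O:9]`. As drawn, from left to right, this step is a retro-hetero-Diels-Alder loss of carbon dioxide from a 3,6-dihydro-2-pyranone to a diene.

Start with the left side. The reactant `CCC[C:2]1=[C:5](OC)[CH2:7][O:9][C:8](=O)[CH2:6]1` is a six-membered ring of five carbons and one oxygen. Going round it, C2 is joined to C5, C5 to C7, C7 to O9, O9 to C8, C8 to C6, and C6 back to C2. C2 carries the propyl group, C5 carries the methoxy group, and these two atoms share the ring double bond. C8 carries the carbonyl oxygen, while C6 and C7 are the two methylene carbons of the ring.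

The right side holds two molecules: an open-chain diene that keeps the propyl and methoxy groups, with C6 and C7 as its methylene ends, and carbon dioxide, built from C8, O9 and the carbonyl oxygen. Two bonds break, C6-C8 and C7-O9. C6-C2 rises to a double bond, C5-C7 rises to a double bond, and C2-C5 drops to a single bond. O9-C8 rises to a double bond, so C8 ends up as the central atom of carbon dioxide.

From these structures one would expect a step in which two bonds stretch in concert. The forecaster reasoned that this stretching would be the main cost of the barrier. It reasoned that the methoxy group on C5 would feed electron density into the emerging double bond between C5 and C7. The forecaster thought that the carbonyl group on C8 would keep C6-C8 relatively strong. The forecaster concluded that the transition state would be central, with both bonds broken to roughly the middle of their change. It guessed a length for each of the two breaking bonds, and it guessed a value for the barrier.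

The calculation now takes over, one item at a time, beginning with the energies. For everything that follows, the level is PBE0-D3(BJ)/def2-TZVP//B3LYP-D3(BJ)/def2-SVP in the gas phase and the energies are given in free energy (harmonic, 1 M), unless something else is named; a barrier is counted from the minimum at the reactant end of the path. Across the whole step the calculation places a -6.7 kcal/mol reaction energy in free energy (harmonic, 1 M) between the minima at the two ends of the path at PBE0-D3(BJ)/def2-TZVP//B3LYP-D3(BJ)/def2-SVP in the gas phase. To get there the molecule has to pass a barrier in free energy (harmonic, 1 M) above the minimum at the reactant end of the path at PBE0-D3(BJ)/def2-TZVP//B3LYP-D3(BJ)/def2-SVP in the gas phase that comes to 38.2 kcal/mol. The blind forecast of 38.0 kcal/mol for the barrier in free energy (harmonic, 1 M) above the minimum at the reactant end of the path at PBE0-D3(BJ)/def2-TZVP//B3LYP-D3(BJ)/def2-SVP in the gas phase was 0.2 kcal/mol too low, which counts as a hit.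

Geometry comes next, starting from the intact ring. The optimised reactant has a C6-C8 distance of 1.52 Å at the reactant end of the path and a C7-O9 distance of 1.43 Å. The carbon-carbon bond then appears as a C6-C8 distance of 1.70 Å at the transition state. The forecast of 2.20 Å for C6-C8 was 0.50 Å too long. The carbon-oxygen bond appears as a C7-O9 distance of 2.18 Å. The forecast of 2.00 Å for C7-O9 was 0.18 Å too short. This structure is a true saddle point, with a single imaginary frequency of 476i cm-1. C6-C8 makes up 41% of the stretching of the two breaking bonds in the imaginary mode, and C7-O9 makes up 59% of the stretching of the two breaking bonds in the imaginary mode.

That leaves the look of the transition state. Charges are IAO charges and bond orders are Wiberg bond orders in the IAO basis, at B3LYP-D3(BJ)/def2-SVP. The calculation shows C6-C8 with a bond order of 0.70 at the transition state and C7-O9 with a bond order of 0.29. The three bonds on their way to double bonds show C6-C2 with a bond order of 1.22, C5-C7 with a bond order of 1.43 and O9-C8 with a bond order of 1.47. The ring double bond stands at C2-C5 with a bond order of 1.33.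

The charges at the two ends of the breaking carbon-oxygen bond come next. The reactant end of the path has O9 with a charge of -0.33 e at the reactant end of the path and C7 with a charge of -0.06 e. The saddle point has O9 with a charge of -0.44 e at the transition state and C7 with a charge of -0.17 e.

Progress along each breaking bond can now be stated. C6-C8 has made 28% of its change in bond order, and C7-O9 has made 69% of its change in bond order. The two bonds are less evenly broken than the forecaster guessed, with C6-C8 short of the middle of its change and C7-O9 past it. As for the sequence, along the path C7-O9 changes before C6-C8. The path has a single stage. On average the two breaking bonds stand at 48% of their change in bond order at the transition state. The blind forecast that the transition state would be central holds: the saddle point is central.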